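Let us put the reactant on the board, `C=[CH:6][C:8](N)(N)[C:3](C)=O`, and read what sits where. C8 is a quaternary carbon: it carries two amino groups, the vinyl carbon C6 and the carbonyl carbon C3. C3 holds a methyl group and the carbonyl oxygen. C6 bears H6 and is doubly bonded to a terminal methylene carbon. On the product side we have `C=[C:6]=[C:8](N)N` and `C[CH:3]=O`. So C8-C3 breaks, C6-H6 breaks, and C3-H6 forms. The reacting atoms C6, C8, C3 and H6 make a ring of four atoms at the saddle point.

What would one say from the drawing alone? The forecaster reasoned that a hydrogen transfer in so small a ring should be costly. It reasoned that the two amino groups on C8 would push their lone pairs toward C8, so that C3 would leave with the electron pair and pull H6 off C6 as a proton. The forecaster thought the carbonyl oxygen and the methyl group on C3 would steady the growing charge there, but it was mistaken to count on the methyl group, a weak donor that does little for a negative charge. From this supposed help it expected a barrier below that of an unassisted elimination of this type. For the geometry, the forecaster expected the loss of H6 from C6 to be advanced and the new bond to C3 to be incomplete, so that C6-H6 would be further along than C3-H6.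

The RGD1 data set gives the saddle point and the energies: electronic energies at B3LYP-D3/TZVP in the gas phase, each side as the set optimised it, each molecule on its own. Ours, on the set's geometries, are the bond orders (Wiberg, IAO basis) and the IAO charges, at B3LYP-D3(BJ)/def2-SVP. The set assigned the saddle point to this reaction with a trained classifier, and it reports no path followed from it at a DFT level.

We look at the four-membered ring and ask how long its changing bonds are. The optimised saddle point has C3-H6 at 1.26 Å and C6-H6 at 1.51 Å and C8-C3 at 1.91 Å at the transition state. On the forming bond to hydrogen: the forecast of 1.34 Å for C3-H6 came out 0.08 Å too long, which counts as a hit. The forecast of 1.47 Å for C6-H6 came out 0.04 Å too short, which counts as a hit.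

How far has each bond come in bond order? For the two breaking bonds we find that C6-H6 has made 71% of its change in bond order, and C8-C3 has made 47% of its change in bond order. C6-H6 is further along than C8-C3 at the transition state. For the new bond, C3-H6 has made 60% of its change in bond order at the transition state. Now the two bonds to H6 side by side. The blind forecast that C6-H6 would be further along than C3-H6 at the transition state has the numbers leaning in its favour: they put C6-H6 ahead, though not by enough on every measure for a firm call.

Only now the energies. How high is the climb? The calculation gives a barrier of 87.9 kcal/mol above the reactant. As to that height, the blind forecast of 48.0 kcal/mol for the barrier came out 39.9 kcal/mol too low. Next comes a reaction energy of 30.1 kcal/mol. For the way back there remains a 57.8 kcal/mol reverse barrier above the separate products.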